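In `CN(C)[C:3](=[CH2:8])[CH2:5][S@@+:4](C)[CH2-:6]>>CN(C)[C:3]([CH2:8][CH2:6][S:4]C)=[CH2:5]`, a dimethylamino group sits on C3, and C3 stands between two methylene carbons, C8 and C5. The step drawn here, read from left to right, is a [2,3]-sigmatropic rearrangement of an allylic sulfonium or ammonium ylide. The reactant is a neutral molecule that carries two formal charges. C3 is joined to C8 by a double bond and to C5 by a single bond, so C8, C3 and C5 make up the allyl unit, with C8 as its alkene end. C5 is a methylene carbon bonded to S4. S4 bears the positive charge and three carbon substituents: C5, a methyl group and C6. C6 is the ylide carbon, a methylene carbon with the negative charge, bonded to S4 and to two hydrogens. Each of C5 and C8 also carries two hydrogens, and the dimethylamino group on C3 is the one substituent on the allyl unit besides the sulfur on C5. The methyl group on S4 and the two methyl groups on the nitrogen stand outside the list of changing bonds.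

Across the arrow, one new carbon-carbon bond forms, C8-C6, and C5-S4 breaks. C3-C5 rises to a double bond, and C8-C3 drops to a single bond. S4-C6 is drawn as a single bond on both sides. The product has no formal charges: S4 is a sulfide sulfur bearing the methyl group and C6, C6 now bears C8, and C5 is a terminal methylene on C3, which keeps the dimethylamino group. Neither drawn molecule contains a ring. At the saddle point the reacting atoms C3, C5, S4, C6 and C8 form a ring of five atoms.

Both barriers are electronic energies in the gas phase, counted from the reactant at its lowest located minimum, on geometries from B3LYP-D3(BJ)/def2-SVP. This step's barrier is 1.6 kcal/mol at B3LYP-D3(BJ)/def2-SVP and 3.4 kcal/mol at B3LYP-D3(BJ)/def2-TZVP: it moves by +1.8 kcal/mol. For that change the class's median is +1.7 kcal/mol over 31 steps computed alike; eight of ten lie between -0.1 kcal/mol and +2.3 kcal/mol; this step lies inside that span. In eight of ten or more of these steps the class's median, added to the barrier at B3LYP-D3(BJ)/def2-SVP, gave the barrier at B3LYP-D3(BJ)/def2-TZVP to within 1.8 kcal/mol: on a next step of the class computed alike allow for that much. This step's own sum, 3.3 kcal/mol, misses its barrier at B3LYP-D3(BJ)/def2-TZVP by 0.1 kcal/mol: within the allowance; without the median added the miss is 1.8 kcal/mol; this step is one of the 31 steps counted.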